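`CC(C)(C)/[CH:3]=[CH:4]/[CH2:5][SiH:1](C)C>>CC(C)(C)[C@H:3]([SiH:1](C)C)[CH:4]=[CH2:5]`

`C/[CH:3]=[CH:4]/[CH2:5][SiH:1](C)C>>C[C@@H:3]([CH:4]=[CH2:5])[SiH:1](C)C`

As drawn, from left to right, either reaction is a 1,3-silyl shift of an allylsilane.

Both reactions share one reacting framework: a dimethylsilyl group, whose silicon Si1 carries two methyl groups and one hydrogen, attached to a three-carbon allyl chain. In each reactant, Si1 is bonded to the methylene carbon C5, C5 is singly bonded to C4, and C4 is doubly bonded to C3. C3 and C4 each carry one hydrogen. In both the tert-butyl member and the methyl member, the Si1-C3 bond forms and the Si1-C5 bond breaks. C5-C4 rises to a double bond, and C4-C3 drops to a single bond. The one group that is changed is the substituent on C3: a tert-butyl group in the tert-butyl member and a methyl group in the methyl member. It therefore sits directly on C3, an atom that acquires a bond to silicon, and its own bond to C3 neither forms nor breaks. In each product, Si1 keeps its two methyl groups and its hydrogen. C3 bears Si1, the varied group, one hydrogen and a vinyl group made up of C4 and the terminal methylene C5, and it is drawn as a stereocentre.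

The two barriers have the same kind of zero: the reactant at its lowest located minimum; a gap is called only where it is larger than 1.0 kcal/mol; one set of geometries, from B3LYP-D3(BJ)/def2-SVP, serves both levels; electronic energy and the gas phase apply to every barrier here.

For the tert-butyl member the barrier at B3LYP/def2-SVP is 55.0 kcal/mol, for the methyl member it is 53.0 kcal/mol: the methyl member has the lower barrier, by 2.0 kcal/mol.

The barriers at B3LYP-D3(BJ)/def2-SVP are 52.1 kcal/mol for the tert-butyl member and 51.4 kcal/mol for the methyl member: 0.7 kcal/mol apart, and so too close to call.

Between B3LYP/def2-SVP and B3LYP-D3(BJ)/def2-SVP the two barriers move by -2.9 kcal/mol (the tert-butyl member) and -1.6 kcal/mol (the methyl member); the gap, the methyl member's barrier less the tert-butyl member's, goes from -2.0 kcal/mol to -0.7 kcal/mol: a move of 1.3 kcal/mol.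

Across 245 counted pairs of 186 reactions in this class, the sizes of the moves have these medians: 2.0 kcal/mol for a barrier, 0.4 kcal/mol for a gap; for eight of ten gaps the move is 0.8 kcal/mol or less; the order that is called at B3LYP/def2-SVP, in 158 pairs, stands at B3LYP-D3(BJ)/def2-SVP in 145, is turned round in none and is too close to call in 13; the count takes in this pair too.

For a further pair of this class, the gap at B3LYP-D3(BJ)/def2-SVP is usually found within 0.8 kcal/mol of the gap at B3LYP/def2-SVP; against a gap's 0.4 kcal/mol, a barrier's own median move is 2.0 kcal/mol: twice as much or more; these numbers leave aside how near either level comes to the truth.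

Worked on this pair: a move of 1.3 kcal/mol, beyond the allowance of 0.8 kcal/mol; and the order that is called at B3LYP/def2-SVP cannot be called at B3LYP-D3(BJ)/def2-SVP.

How often such an estimate holds was counted on some computed cases of the class; for further cases it may hold less often.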